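`[H]/N=C(/C)[C:8](=O)[C:7]#[N:6]`

As drawn, both members carry a cyano group on an acyl carbon, C8, which also bears the carbonyl oxygen. In the step under discussion the cyano group turns round: C8-C7 breaks, C8-N6 forms, and the product is the acyl isocyanide. The reacting atoms C8, C7 and N6 form a ring of three atoms at the transition state. For the 1-iminoethyl member the step is `[H]/N=C(/C)[C:8](=O)[C:7]#[N:6]>>[H]/N=C(/C)[C:8](=O)[N+:6]#[C-:7]`, and for the amino member it is `N[C:8](=O)[C:7]#[N:6]>>N[C:8](=O)[N+:6]#[C-:7]`.

The single change is the remaining group on C8. In `[H]/N=C(/C)[C:8](=O)[C:7]#[N:6]` it is an imine carbon that carries a methyl group; in `[N:6]#[C:7][C:8](N)=O` it is an amino nitrogen. The varied group therefore stands directly on the atom that exchanges one bond for another, while C7 in the reactant and N6 in the product are one bond removed from that atom. Three questions are open. What does the exchange of this group do to the barrier? How long are the two partial bonds to C8 at each saddle point? Where does the step end in energy?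

On conventions, the level is ωB97M-V/def2-TZVP//B3LYP-D3(BJ)/def2-SVP in the gas phase and the energies are given in electronic energy, unless something else is named; a barrier is counted from the minimum at the reactant end of the path. For the pair, the calculation finds that from the amino member to the 1-iminoethyl member the barrier in electronic energy above the minimum at the reactant end of the path at ωB97M-V/def2-TZVP//B3LYP-D3(BJ)/def2-SVP in the gas phase goes down by 1.1 kcal/mol, from 42.6 kcal/mol to 41.5 kcal/mol.

The bond that C8 gives up is the one to ask about next. In the optimised saddle points, C8-C7 at the transition state of the 1-iminoethyl member, 1.91 Å, is longer than that bond at the transition state of the amino member, 1.86 Å. The new bond and the progress of both bonds need a definition: by bond order is meant the Wiberg bond order in the IAO basis, at B3LYP-D3(BJ)/def2-SVP. On these quantities, the two members are about the same in the C8-N6 distance, the share of its change in bond order that C8-N6 has made and the share of its change in bond order that C8-C7 has made, all at the transition state. As to the place of the saddle point along the path, the transition state is central in both members.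

There remains the end of the step, the isocyanide `[H]/N=C(/C)C(=O)[N+]#[C-]` or `[C-]#[N+]C(N)=O`. For the two products, the reaction energy in electronic energy between the minima at the two ends of the path at ωB97M-V/def2-TZVP//B3LYP-D3(BJ)/def2-SVP in the gas phase for the amino member, 12.4 kcal/mol, is higher than that for the 1-iminoethyl member, 11.1 kcal/mol.

The barriers can also be read at the level of the geometries themselves. The 1-iminoethyl member has a barrier of 46.6 kcal/mol in electronic energy above the minimum at the reactant end of the path at B3LYP-D3(BJ)/def2-SVP in the gas phase for the 1-iminoethyl member. The amino member has a barrier of 47.4 kcal/mol in electronic energy above the minimum at the reactant end of the path at B3LYP-D3(BJ)/def2-SVP in the gas phase for the amino member.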